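Notes to self: read the drawing before touching any energy. In `COC(=O)[N-:6][N+:2](C)=[CH2:4]` the reacting atoms form a chain of three. N6 carries the formal negative charge and a methoxycarbonyl group, N2 in the middle carries the formal positive charge and a methyl group, and C4 is a bare methylene end, double-bonded to N2. In `C1COC([C:1]#[CH:8])O1` the triple bond runs between C8, which holds a hydrogen, and C1, which holds a ring through the ring's carbon that stands between two oxygens. That ring has five members.

The step as drawn: `COC(=O)[N-:6][N+:2](C)=[CH2:4].C1COC([C:1]#[CH:8])O1>>COC(=O)[N:6]1[N:2](C)[CH2:4][CH:8]=[C:1]1C1OCCO1`. The step drawn here, read from left to right, is a 1,3-dipolar cycloaddition of an azomethine imine to an alkyne.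

Two bonds form, C4-C8 and N6-C1. Of the two ways to pair the ends, the drawing has the methylene end C4 on the hydrogen-bearing C8 and the negatively charged N6 on the ring-bearing C1. As drawn, C4-N2 drops to a single bond and C8-C1 drops to a double bond. In `COC(=O)[N:6]1[N:2](C)[CH2:4][CH:8]=[C:1]1C1OCCO1` the atoms N6, N2, C4, C8 and C1 close a new ring. That new ring has five members. The methoxycarbonyl group is still on N6, the methyl group is still on N2, and the ring from the alkyne partner is still on C1. C4 is now a ring methylene, C8 keeps its hydrogen, and both formal charges are gone.

Now the path. Unless something else is named, barriers are counted from the complex of the two partners and given in electronic energy, in the gas phase, at B3LYP-D3(BJ)/def2-SVP. By bond order is meant the Wiberg bond order in the IAO basis. The atoms to look at are C4 and C8, and N6 and C1, and in the calculation at 25% of the stretch of the path in which the bonds change, the electronic energy at B3LYP-D3(BJ)/def2-SVP in the gas phase is 8.3 kcal/mol above the complex of the two partners, with C4-C8 at 2.38 Å (bond order 0.19), N6-C1 at 2.42 Å (0.15).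

How high does the transition state stand above the complex? Computed, the step has a barrier that comes to 9.1 kcal/mol above the complex of the two partners, in electronic energy at B3LYP-D3(BJ)/def2-SVP in the gas phase. Beside it stands a barrier that comes to 12.0 kcal/mol above the complex of the two partners, in electronic energy at ωB97M-V/def2-TZVP//B3LYP-D3(BJ)/def2-SVP in the gas phase.

Where does the transition state lie? 34% of the stretch of the path in which the bonds change lies before the transition state. And by the bond orders, is that early or late? Early or late is judged here by the bond orders: on average the two forming bonds have come 25% of their way at the transition state (early under 40%, late over 60%), which makes it early; the place on the way, in per cent of the stretch, is a second measure. Along the path the bonds change in one stage.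

Now C4-C8 and N6-C1 once more: at 97% of the stretch of the path in which the bonds change, the electronic energy at B3LYP-D3(BJ)/def2-SVP in the gas phase is 41.6 kcal/mol below the complex of the two partners, with C4-C8 at 1.54 Å (bond order 0.99), N6-C1 at 1.55 Å (0.95). At 97% of that stretch the path is not yet at its end: the energy there lies 18.2 kcal/mol above the minimum at the product end of the path. The path as a whole has a reaction energy that comes to -59.8 kcal/mol between the minima at the two ends of the path, in electronic energy at B3LYP-D3(BJ)/def2-SVP in the gas phase.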